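`C[CH:7](C)[C@H:2](N)[CH:8]=O>>C[C:7](C)=[CH:2]N.O=[CH2:8]`

The drawing shows an amino aldehyde with an isopropyl group next to the carbon that carries the amine. It splits into an enamine and formaldehyde. C8-H7 forms, C7-H7 breaks and C2-C8 breaks; the reacting atoms make a ring of four atoms at the transition state. In the calculation, where the path ends, the product molecules lie side by side in one complex.

Reactant end of the path, transition state, product end: in that order, the named atoms' IAO charges, at B3LYP-D3(BJ)/def2-SVP, in e: H7 0.12, 0.07, 0.10; C7 -0.07, 0.16, -0.04; C2 -0.04, -0.06, -0.05; C8 0.26, 0.11, 0.15.

C7 is the isopropyl carbon, holding two methyl groups and the hydrogen H7 in the starting aldehyde. In the computed charges, C7 is more positive at the transition state than at either end of the path: by 0.23 e than at the reactant end, by 0.20 e than at the product end. C8 is the aldehyde carbon, doubly bonded to oxygen on both sides of the drawing. On that atom, the largest shift toward negative charge among the named atoms on the way to the transition state is C8's: 0.15 e.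

Again reactant end, transition state, product end of the path: the Wiberg orders (IAO basis, at B3LYP-D3(BJ)/def2-SVP) of the bonds that change: C8-H7 0.00, 0.67, 0.91; C7-H7 0.93, 0.18, 0.00; C2-C8 0.97, 0.74, 0.02; C2-C7 0.96, 1.10, 1.73.

C7-H7 is the bond from the isopropyl carbon to its hydrogen, and C2-C8 ties the aldehyde group to the carbon bearing the amine. The computed orders show that at the transition state C7-H7, which breaks, has gone through 80% of its change in bond order, the most among the bonds that form or break, and C2-C8, which breaks, through 24%, the least.

The synchronicity at the transition state is 0.70: it is counted only over the bonds that form or break (C8-H7, C7-H7 and C2-C8), not over those that only change their order, and 1 would mean that all of them have gone through the same share of their change in bond order.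

Added up over the changing bonds that end at one atom, the Wiberg orders at the reactant end of the path, at the transition state and at the product end come to: C7 (C7-H7 and C2-C7): 1.89, 1.28, 1.73, lowest at the transition state; C8 (C8-H7 and C2-C8): 0.97, 1.41, 0.93, highest at the transition state.

Of every 100 labelled carbon and hydrogen atoms, in the steps computed for this set as this one was, that have two or more changing bonds and are more positive at the transition state than at either end of the path, the sum of these bonds' orders is lowest at the transition state, by 0.10 or more against both ends, in 84, neither lowest nor highest by that much in 15, and highest in 1; C7 is one of the 84 with the lowest sum at the transition state.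

For the passage of H7 across the four-atom ring and the release of formaldehyde, the calculation gives a 68.1 kcal/mol barrier in electronic energy above the minimum at the reactant end of the path at ωB97M-V/def2-TZVP//B3LYP-D3(BJ)/def2-SVP in the gas phase.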